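`C[C@:1]1([CH:5]=O)[CH:6]=[CH:4][CH:7]=[C:2]1C1CCC1`

Bonds to be made and broken, then: find C5-C6 and C5-C1 in this reaction, `C[C@:1]1([CH:5]=O)[CH:6]=[CH:4][CH:7]=[C:2]1C1CCC1>>C[C:1]1=[C:2](C2CCC2)[CH:7]=[CH:4][C@@H:6]1[CH:5]=O`. As drawn, from left to right, this step is a [1,5]-sigmatropic shift of an acyl group around a cyclopentadiene ring. What are you looking at on the left? The reactant `C[C@:1]1([CH:5]=O)[CH:6]=[CH:4][CH:7]=[C:2]1C1CCC1` is a cyclopentadiene: a ring of five carbons, C1, C6, C4, C7 and C2, with its two ring double bonds at C6-C4 and C7-C2. C1 is the one saturated ring atom. It carries a methyl group and a formyl group, whose carbon is C5, and its two ring neighbours are C6 and C2. With four different groups on it, C1 is a stereocentre. C6, C4 and C7 each bear a hydrogen, and C2 bears a cyclobutyl group, a four-membered ring of its own. What happens to the formyl group? C5-C1 breaks and C5-C6 forms, and the group keeps its carbon-oxygen double bond. What happens in the ring? C6-C4 drops to a single bond, and C7-C2 drops to a single bond. C1-C2 rises to a double bond, and C4-C7 rises to a double bond. And what is new in the product `C[C:1]1=[C:2](C2CCC2)[CH:7]=[CH:4][C@@H:6]1[CH:5]=O`? The five-membered ring now has its saturated carbon at C6, which holds the formyl group and a hydrogen and is the stereocentre of this molecule. The new double bond C1-C2 joins the carbon with the methyl group to the carbon with the cyclobutyl group. Barriers from the reactant at its lowest located minimum, in electronic energy, in the gas phase, on geometries optimised at B3LYP-D3(BJ)/def2-SVP. Between M06-2X/def2-TZVP and ωB97M-V/def2-TZVP this step's barrier moves by +1.6 kcal/mol: from 14.1 kcal/mol to 15.7 kcal/mol. Its class, 136 steps computed alike, has a median of +1.6 kcal/mol for that change, with eight of ten from +1.2 kcal/mol to +1.9 kcal/mol: this step lies inside that span. Add the class's median to a barrier at M06-2X/def2-TZVP: in eight of ten or more of these steps the sum lay within 0.4 kcal/mol of the barrier at ωB97M-V/def2-TZVP; on a next step of the class allow for as much. On this step itself 14.1 kcal/mol with the median added gives 15.7 kcal/mol, 0.0 kcal/mol from the 15.7 kcal/mol at ωB97M-V/def2-TZVP: within that allowance; taken as it is, the barrier at M06-2X/def2-TZVP misses that at ωB97M-V/def2-TZVP by 1.6 kcal/mol; this step is itself among the 136 steps counted.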